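`C[Si](C)(C)[C:5]1=[CH:1][C@H:6]2[C:9](=O)[O:7][C@@H:2]1[CH:8]=[CH:10]2`

Notes to self: one saddle point, several numbers that all get called the barrier.

Start with the drawn structure. C5 carries the trimethylsilyl group and is double-bonded to C1, which bears a hydrogen. C5 is bonded to the bridgehead C2, and C2 carries the ring oxygen O7. C1 is bonded to the other bridgehead, C6, and C6 carries the carbonyl carbon C9. C9 and O7 are joined to each other, and that pair forms a two-atom bridge. The third link between the bridgeheads runs over C8 and C10, which share a double bond. So the silyl-bearing carbon is bonded directly to one end of a bond that has to go.

The step as drawn: `C[Si](C)(C)[C:5]1=[CH:1][C@H:6]2[C:9](=O)[O:7][C@@H:2]1[CH:8]=[CH:10]2>>C[Si](C)(C)[c:5]1[cH:1][cH:6][cH:10][cH:8][cH:2]1.O=[C:9]=[O:7]`.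

The step drawn here, read from left to right, is a retro-Diels-Alder loss of carbon dioxide from the bicyclic adduct of a 2-pyrone and an alkyne.

Reading across the arrow, C6-C9 breaks and C2-O7 breaks in the same step. O7-C9 rises to a double bond. The six ring carbons end up as a benzene ring, with the silyl group still on C5. Two bonds break, and the drawing shows none forming.

What is open: how high is the saddle point of this step? From which starting point is that height counted? Does the number move when another method is applied to the same geometries, and does it move in a continuum medium?

Barriers are counted from the reactant at its lowest located minimum; unless something else is named they are given in electronic energy, in the gas phase, at ωB97M-V/def2-TZVP//B3LYP-D3(BJ)/def2-SVP.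

The calculation finds a barrier in electronic energy above the reactant at its lowest located minimum at ωB97M-V/def2-TZVP//B3LYP-D3(BJ)/def2-SVP in the gas phase that comes to 19.4 kcal/mol.

Now the starting point. The minimum at the reactant end of the path is a zero of its own, so this step has two starting points to keep apart. The second count gives a barrier in electronic energy above the minimum at the reactant end of the path at ωB97M-V/def2-TZVP//B3LYP-D3(BJ)/def2-SVP in the gas phase that comes to 19.4 kcal/mol.

Next comes the method, with the geometries held as they are. On the geometries optimised at B3LYP-D3(BJ)/def2-SVP, the saddle point's and those of the minima on both sides, the barrier in electronic energy above the reactant at its lowest located minimum in the gas phase comes to 14.6 kcal/mol at B3LYP-D3(BJ)/def2-SVP, 18.2 kcal/mol at PBE0-D3(BJ)/def2-SVP, 17.9 kcal/mol at ωB97X-D/6-311+G(d,p) and 19.4 kcal/mol at ωB97M-V/def2-TZVP.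

Beside that, set against B3LYP-D3(BJ)/def2-SVP, PBE0-D3(BJ)/def2-SVP//B3LYP-D3(BJ)/def2-SVP raises the barrier, counted from the reactant at its lowest located minimum, by 3.6 kcal/mol, both in electronic energy in the gas phase.

Likewise, set against B3LYP-D3(BJ)/def2-SVP, ωB97X-D/6-311+G(d,p)//B3LYP-D3(BJ)/def2-SVP raises the barrier, counted from the reactant at its lowest located minimum, by 3.3 kcal/mol, both in electronic energy in the gas phase.

Last come the continuum media, three of them in these notes.

Going from the gas phase to the SMD (solvation model based on density) continuum model of acetonitrile at B3LYP-D3(BJ)/def2-SVP, in electronic energy, moves the barrier, counted from the reactant at its lowest located minimum, by 0.8 kcal/mol, which counts as about the same.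

Then, going from the gas phase to a conductor-like polarizable continuum model of toluene at B3LYP-D3(BJ)/def2-SVP, in electronic energy, moves the barrier, counted from the reactant at its lowest located minimum, by 0.5 kcal/mol, which counts as about the same.

And going from the gas phase to the SMD (solvation model based on density) continuum model of toluene at B3LYP-D3(BJ)/def2-SVP, in electronic energy, moves the barrier, counted from the reactant at its lowest located minimum, by 0.4 kcal/mol, which counts as about the same.

Where does the step lead in energy?

The step ends with a reaction energy of -45.2 kcal/mol in electronic energy between the minima at the two ends of the path at ωB97M-V/def2-TZVP//B3LYP-D3(BJ)/def2-SVP in the gas phase.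

The path also shows a reaction energy of -51.8 kcal/mol in electronic energy between the minima at the two ends of the path at B3LYP-D3(BJ)/def2-SVP in the gas phase.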